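`C/[N:4]=[C:8](\O)[CH:7](C)[C:1](C)=O`

Take the ring of four atoms in which the bonds change at the saddle point, N4, C8, C7 and C1, and keep it in view as you read the reaction: `C/[N:4]=[C:8](\O)[CH:7](C)[C:1](C)=O>>C[N:4]([C:1](C)=O)/[C:8](O)=[CH:7]\C`. Sorted by what happens to the bonds, this step stands with steps that start from one molecule, from a public data set, recomputed at one level, in which likewise a carbon-nitrogen bond forms, a carbon-carbon bond breaks, a carbon-carbon single bond becomes a double bond and a carbon-nitrogen double bond becomes a single bond. The class takes in which changing bonds share an atom and leaves out all else in a structure; in size the members go up to 10 non-hydrogen atoms.

What do you have on the left? One open-chain molecule, an imidic acid. N4 carries a methyl group and is double-bonded to C8. C8 carries a hydroxyl group and a single bond to C7. And C7? It carries one hydrogen, a methyl group and C1, the carbon of an acetyl group. C1 bears its own methyl group and a carbonyl oxygen.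

Which bonds change? N4-C1 forms. C1-C7 breaks. C8-C7 rises to a double bond, and N4-C8 drops to a single bond.

Where does the acetyl group end up? On N4. What is new on the right? N4 now bears three carbons: its methyl group, C1 and C8. C1 has N4 as its partner where it had C7. The new double bond joins C8, with its hydroxyl group, to C7, with its hydrogen and methyl group.

Measured from the minimum at the reactant end of the path, the two barriers share one level, B3LYP-D3(BJ)/def2-SVP in the gas phase, which also gave geometries and harmonic frequencies; in this class one molecule passes through the saddle point. The energy that vibrations keep at absolute zero, the zero-point energy, differs between starting point and saddle point: that difference is added to the electronic barrier. The electronic barrier of this step, 41.2 kcal/mol, becomes 40.3 kcal/mol with zero-point energy: the correction amounts to -0.9 kcal/mol. Among 281 steps of this class the correction runs from -3.2 kcal/mol to -1.4 kcal/mol in four cases of five, with -2.1 kcal/mol as its median; the step told here lies over that range. With 2.1 kcal/mol taken off, the electronic barrier met the barrier with zero-point energy within 1.1 kcal/mol in at least four of five counted steps; the same serves for a further step of the class. Applied here the rule yields 39.1 kcal/mol, the calculation 40.3 kcal/mol; that leaves 1.2 kcal/mol, which is outside the margin.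

How often such an estimate holds was counted on some computed cases of the class; for further cases it may hold less often.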